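Two molecules react, an alkene whose vinyl group sits on a carbon bearing two methoxy groups, and a peracid with an acetyl group and a hydroperoxy end: `COC(OC)[CH:1]=[CH2:9].C[C:7](=[O:3])[O:6][OH:8]>>COC(OC)[C@@H:1]1[CH2:9][O:8]1.C[C:7]([OH:3])=[O:6]`. The products are an epoxide, a ring of three atoms, and a carboxylic acid. The bonds C9-O8, C1-O8 and H8-O3 form; the bonds O8-H8 and O8-O6 break. In the names used below, partner A is `[CH2:9]=[CH:1]C(OC)OC`, which bears C1 and C9, and partner B is `C[C:7](=[O:3])[O:6][OH:8]`, which bears O3, H8, O6, C7 and O8. In the calculation, at either end of the path the molecules lie side by side in one complex.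

The IAO charges on the named atoms, at B3LYP-D3(BJ)/def2-SVP, in e, each at the reactant end of the path, at the transition state and at the product end: C9 -0.29, -0.17, -0.06; C1 -0.14, -0.05, 0.06; O8 -0.33, -0.36, -0.39; H8 0.35, 0.34, 0.35; O6 -0.16, -0.35, -0.49; C7 0.52, 0.52, 0.53; O3 -0.45, -0.51, -0.48. O6 is the inner oxygen of the peroxide unit, bonded to the acyl carbon C7 on one side and to the hydroxyl oxygen O8 on the other; on the way to the transition state O6 has become more negative by 0.19 e: the largest such shift among the named atoms. C9 is the terminal methylene carbon of the vinyl group, and among the named atoms C9 has become more positive by 0.12 e on the way to the transition state, more than any other. For the alkene with its two methoxy groups counted whole, partner A as a whole bears a net charge of +0.32 e at the transition state: it has given up that much negative charge to the other partner.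

The Wiberg bond orders (IAO basis, at B3LYP-D3(BJ)/def2-SVP) of the bonds that change, again at the reactant end of the path, the transition state and the product end: C9-O8 0.01, 0.36, 0.93; C1-O8 0.01, 0.31, 0.92; H8-O3 0.06, 0.18, 0.75; O8-H8 0.77, 0.68, 0.10; O8-O6 0.97, 0.50, 0.00; O6-C7 1.10, 1.34, 1.75; C9-C1 1.96, 1.51, 1.00; C7-O3 1.75, 1.56, 1.14. O8-O6 is the peroxide bond, and O8-H8 is the hydroxyl bond at the same oxygen, O8, which ends up in the epoxide ring; of the bonds that form or break, O8-O6, which breaks, has come furthest at the transition state, 48% of its change in bond order, and O8-H8, which breaks, least, 14%. Added up over the changing bonds that end at one atom, the Wiberg orders at the reactant end of the path, at the transition state and at the product end come to: O6 (O8-O6 and O6-C7): 2.07, 1.84, 1.75, at the transition state neither lowest nor highest by as much as 0.10; C9 (C9-O8 and C9-C1): 1.97, 1.87, 1.93, at the transition state neither lowest nor highest by as much as 0.10. For the passage of O8 from the peracid to the vinyl group, the calculation gives a 25.3 kcal/mol barrier in electronic energy above the separated molecules at ωB97M-V/def2-TZVP//B3LYP-D3(BJ)/def2-SVP in the gas phase.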